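Which groups sit on the reacting atoms of `C=CC[N+:6](=[CH2:2])[O-:3].C/[CH:7]=[CH:4]/CO>>C=CC[N:6]1[CH2:2][C@H:7](C)[C@@H:4](CO)[O:3]1`? On one side stands `C=CC[N+:6](=[CH2:2])[O-:3]`. Here N6 carries an allyl group, a double bond to the methylene end C2 and a single bond to O3. N6 bears a formal positive charge and O3 a formal negative one, and C2 has two hydrogens beside its bond to N6. On the other side stands `C/[CH:7]=[CH:4]/CO`. Its carbon-carbon double bond joins C7 and C4, with a methyl group on C7 and a hydroxymethyl group on C4, drawn trans across the double bond.

Which end meets which? The chain C2, N6, O3 has two ends, a carbon and an oxygen, and the double bond offers two carbons, one with each substituent. The product `C=CC[N:6]1[CH2:2][C@H:7](C)[C@@H:4](CO)[O:3]1` settles the pairing as drawn: C2 is bonded to C7, and O3 is bonded to C4. The methyl group therefore stands on the ring carbon next to C2, and the hydroxymethyl group stands on the ring carbon next to O3.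

What happens to the bonds? Two bonds form in the same step, C2-C7 and O3-C4. C2-N6 drops to a single bond, and C7-C4 drops to a single bond. The formal charges on N6 and O3 are gone from the drawn product.

What does the product look like? It holds a five-membered ring of N6, C2, C7, C4 and O3, with N6 bonded directly to O3. The allyl group stays on N6 with its double bond as drawn, and the hydroxyl group stays on its carbon. C7 and C4 are drawn as stereocentres.

And the saddle point between the two sides? At the transition state the reacting atoms form a ring of five atoms, and its shape is exo.

No structure was relaxed in a solvent: each number there rests on single points at the gas-phase geometries and is set against the gas phase; energies are electronic, at B3LYP-D3(BJ)/def2-SVP, the barrier counted from the complex of the two partners; 0.5 kcal/mol or less counts as about the same.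

The calculation gives a barrier of 16.5 kcal/mol in the gas phase.

In acetonitrile the conductor-like model raises the barrier by 1.4 kcal/mol and SMD raises it by 0.9 kcal/mol.

In toluene the conductor-like model raises the barrier by 0.7 kcal/mol and SMD raises it by 0.3 kcal/mol: the second counts as about the same as in the gas phase.

Of the two solvents in the conductor-like model, acetonitrile gives the higher barrier, by 0.7 kcal/mol.

By charge is meant the IAO charge.

The labelled atoms are C2, N6 and O3 of the one partner and C7 and C4 of the other: C2-C7 forms, O3-C4 forms, C2-N6 drops to a single bond and C7-C4 drops to a single bond.

Signs aside, the labelled atoms bear 0.27 e less charge at the transition state than at the reactant end of the path.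

In every 100 steps computed alike whose labelled atoms bear over 0.10 e less charge, signs aside, at the transition state, acetonitrile in the conductor-like model lowers the barrier in 31, raises it in 33 and leaves it about the same in 36: this step belongs to the 33 with the higher barrier; in SMD acetonitrile raises this step's barrier.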